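`FC(F)[N+:8](=[CH2:1])[CH-:9][C:6]1=[C:10]([CH3:2])CCCC1>>FC(F)[N:8]([CH3:1])/[CH:9]=[C:6]1/CCCC[C:10]1=[CH2:2]`

`N#CC[N+:8](=[CH2:1])[CH-:9][C:6]1=[C:10]([CH3:2])CCCC1>>N#CC[N:8]([CH3:1])/[CH:9]=[C:6]1/CCCC[C:10]1=[CH2:2]`

Taken from left to right as drawn, each of the two reactions is a [1,6] shift of hydrogen from a methyl group, cis to the dipole on the far carbon of the vinyl group, to the methylene end of a vinyl azomethine ylide, giving an N-methyl-1-aminodiene.

The difluoromethyl member and the cyanomethyl member are built on one frame, and the atom labels mean the same in each. On the left-hand side of each reaction stands a six-membered carbocycle in which C10 bears the methyl carbon C2 with its hydrogen H2, and the neighbouring ring atom C6 bears C9, a carbon with one hydrogen and a formal negative charge. C9 is bonded to N8, which carries a formal positive charge and is joined to the methylene carbon C1 by a double bond. On the right-hand side stands an uncharged diene. It has the H2-C1 bond, which the left-hand side lacks, and the H2-C2 bond is gone. C2-C10 rises to a double bond, as does C6-C9, while C10-C6 drops to a single bond and N8-C1 drops to a single bond. C1 is now a methyl carbon, and C2 a methylene carbon outside the ring. The one group that is changed is the remaining substituent on N8: difluoromethyl in the difluoromethyl member, cyanomethyl in the cyanomethyl member. On both sides of each reaction it sits on N8 itself, an atom whose bond to C1 changes.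

A difference of 1.0 kcal/mol or less is too close to call; above that, the lower reaction energy is the more negative or less positive one; either member's reaction energy is a difference between the reactant and the product, each at its lowest located minimum: right-hand side less left-hand side; what is compared throughout is the electronic reaction energy in the gas phase; the structures of reactants and products were optimised once, at B3LYP-D3(BJ)/def2-SVP, and both levels use them.

At B3LYP/def2-SVP, -30.4 kcal/mol is computed as the reaction energy of the difluoromethyl member, -24.4 kcal/mol as that of the cyanomethyl member; the difluoromethyl member's reaction energy is the lower of the two, by 6.0 kcal/mol.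

At B3LYP-D3(BJ)/def2-SVP the difluoromethyl member shows a reaction energy of -30.4 kcal/mol, the cyanomethyl member one of -25.5 kcal/mol: the difluoromethyl member is lower in reaction energy by 4.9 kcal/mol.

The cyanomethyl member's reaction energy less the difluoromethyl member's equals the energy of an exchange on paper, in which the cyanomethyl member's reaction runs forwards and the difluoromethyl member's backwards.

Between B3LYP/def2-SVP and B3LYP-D3(BJ)/def2-SVP the shifts in reaction energy are 0.0 kcal/mol for the difluoromethyl member, -1.1 kcal/mol for the cyanomethyl member: the difference goes from +6.0 kcal/mol to +4.9 kcal/mol, a change of 1.1 kcal/mol.

The count for this class covers 58 pairs built from 63 reactions: the median shift of a reaction energy is 1.0 kcal/mol in size, the median change of a difference 0.4 kcal/mol; eight in ten differences change by 1.0 kcal/mol or less; of 50 pairs with a lower member at B3LYP/def2-SVP, that member is still the lower at B3LYP-D3(BJ)/def2-SVP in 49, the other one in none, and the call is too close in 1; this pair is one of the pairs counted for the class.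

If a pair is a new one of this class, the difference at B3LYP/def2-SVP serves as the estimate at B3LYP-D3(BJ)/def2-SVP, to within 1.0 kcal/mol eight times out of ten; in 49 of the 50 ranked pairs the lower member stays the same; a difference changes by 0.4 kcal/mol in the median, a reaction energy on its own shifts by 1.0 kcal/mol: at least twice as much; the accuracy of either level is not what these counts test.

In this pair the difference changes by 1.1 kcal/mol, outside the rule's 1.0 kcal/mol; the ranking is the same both times: the difluoromethyl member lies lower at B3LYP/def2-SVP and at B3LYP-D3(BJ)/def2-SVP.

How often such an estimate holds was counted on some computed cases of the class; for further cases it may hold less often.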